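At the reactant end of the path stand the two partners on the left of the arrow: `CC/[CH:7]=[N+:9](\C)[CH2-:1].CO[C:2](C)=[CH2:4]>>CC[C@@H:7]1[N:9](C)[CH2:1][CH2:4][C@@:2]1(C)OC`. The step drawn here, read from left to right, is a 1,3-dipolar cycloaddition of an azomethine ylide to an alkene. The first partner, `[CH2-:1]/[N+:9](C)=[CH:7]/CC`, carries a formal positive charge on N9 and a formal negative charge on the methylene carbon C1. N9 is joined to C7 by a drawn double bond and also bears a methyl group, while C7 bears the ethyl group. The second partner, `[CH2:4]=[C:2](C)OC`, has a drawn double bond between C2 and the methylene end C4, and C2 bears a methyl group and a methoxy group.

Reading across the arrow, two new bonds are required: C7-C2 and C1-C4. C7-N9 drops to a single bond, and so does C2-C4. The product, `CC[C@@H:7]1[N:9](C)[CH2:1][CH2:4][C@@:2]1(C)OC`, has a five-membered ring that runs N9, C1, C4, C2, C7 and back to N9. In that ring C7 keeps the ethyl group and carries one hydrogen, N9 keeps its methyl group and has no formal charge, and C2 keeps the methyl and methoxy groups. C1 and C4 are ring methylene carbons, and C7 and C2 are stereocentres as drawn. The transition state on this path is endo, with the methyl group as reference, and its reacting atoms form a ring of five atoms.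

For the energies that follow, unless the sentence names something else, read every energy as electronic energy at B3LYP-D3(BJ)/def2-SVP in the gas phase and every barrier as measured from the complex of the two partners. In addition, bond orders are Wiberg bond orders in the IAO basis. The pairs to watch are C7 with C2 and C1 with C4: at 2% of the stretch of the path in which the bonds change, the electronic energy at B3LYP-D3(BJ)/def2-SVP in the gas phase is 3.6 kcal/mol above the complex of the two partners, with C7-C2 at 2.87 Å (bond order 0.05), C1-C4 at 2.96 Å (0.05).

How high is the barrier? The calculation finds an 8.0 kcal/mol barrier above the complex of the two partners, in electronic energy at B3LYP-D3(BJ)/def2-SVP in the gas phase, and beside it stands a 10.0 kcal/mol barrier above the complex of the two partners, in electronic energy at ωB97M-V/def2-TZVP//B3LYP-D3(BJ)/def2-SVP in the gas phase. Where does the transition state lie? The transition state comes at 41% of the stretch of the path in which the bonds change. Is that transition state early or late? Early or late is judged here by the bond orders: on average the two forming bonds have come 27% of their way at the transition state (early under 40%, late over 60%), which makes it early; the place on the way, in per cent of the stretch, is a second measure. The path runs in one stage.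

Beyond the transition state, C7-C2 and C1-C4 are read once again: at 99% of the stretch of the path in which the bonds change, the electronic energy at B3LYP-D3(BJ)/def2-SVP in the gas phase is 40.8 kcal/mol below the complex of the two partners, with C7-C2 at 1.77 Å (bond order 0.86), C1-C4 at 1.60 Å (0.97). The path goes on beyond the point at 99% of that stretch: the energy there is still 10.9 kcal/mol above the minimum at the product end of the path. The whole step has a reaction energy that comes to -51.7 kcal/mol between the minima at the two ends of the path, in electronic energy at B3LYP-D3(BJ)/def2-SVP in the gas phase. For steps much like this one the more reliable ωB97M-V/def2-TZVP puts the reaction energy about 7 kcal/mol lower than B3LYP-D3(BJ)/def2-SVP does, which would make it about -59 kcal/mol for this step.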